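Take the bonds to be made and broken straight from the drawing, and trust nothing else yet: `CC[C:5](C)(C)[C:9](=O)[N-:2][Br:8]>>CC[C:5](C)(C)[N:2]=[C:9]=O.[Br-:8]`. Two bonds break and one forms: C5-C9 and N2-Br8 break, C5-N2 forms. The step drawn here, read from left to right, is a Hofmann rearrangement of an N-haloamide anion to an isocyanate and a halide ion.

Now read the two sides atom by atom. On the left, C5 carries an ethyl group and two methyl groups, and its fourth bond goes to the carbonyl carbon C9. N2 stands between C9 and Br8. The minus sign sits on N2 on the left and on Br8 on the right, where Br8 stands alone as `[Br-:8]`. C5 has C9 as its neighbour on the left and N2 on the right. Nothing on the right joins C5 to C9, and nothing joins N2 to Br8. C9-N2 rises to a double bond, and C9 keeps its oxygen on both sides.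

Two conventions come with every number. Energies are given in electronic energy at B3LYP-D3(BJ)/ma-def2-SVP (with p functions on hydrogen) in a conductor-like polarizable continuum model of water and a barrier is counted from the minimum at the reactant end of the path, unless something else is named; the geometries were optimised in that medium too. Also, by bond order is meant the Wiberg bond order in the IAO basis.

The drawing stops at the two ends of the path. Everything between them has to be asked of the atoms. How do C5, N2 and Br8 stand on the way to the saddle point? At 24% of the stretch of the path in which the bonds change, the electronic energy at B3LYP-D3(BJ)/ma-def2-SVP (with p functions on hydrogen) in a conductor-like polarizable continuum model of water is 11.0 kcal/mol above the minimum at the reactant end of the path, with C5-N2 at 2.31 Å (bond order 0.11), C5-C9 at 1.69 Å (0.70), N2-Br8 at 2.40 Å (0.58).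

Where does the transition state lie? 35% of the stretch of the path in which the bonds change lies before the transition state. And how high does it stand? The calculation puts the climb at a 13.0 kcal/mol barrier in electronic energy above the minimum at the reactant end of the path at B3LYP-D3(BJ)/ma-def2-SVP (with p functions on hydrogen) in a conductor-like polarizable continuum model of water. Beside that figure stands an 18.1 kcal/mol barrier in electronic energy above the minimum at the reactant end of the path at ωB97M-V/def2-TZVP//B3LYP-D3(BJ)/ma-def2-SVP (with p functions on hydrogen) in a conductor-like polarizable continuum model of water.

Is that saddle point early or late, judged by the bonds themselves? At the transition state the three forming and breaking bonds stand, on average, at 42% of their change in bond order; under 40% counts as early and over 60% as late, so it is central; the per cent of the stretch measures something else, the place on the way. Has N2-Br8 come further there than C5-N2? At the transition state, N2-Br8 is further along than C5-N2. And how does N2-Br8 compare with C5-C9 at that same point? At the transition state, C5-C9 is less advanced than N2-Br8.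

The path runs in one stage. Within it, do the bonds change together or one after the other? Along the path C5-N2 lags behind N2-Br8, and along the path C5-C9 changes before C5-N2. At what place does each bond reach half of its change? C5-N2 reaches half of its change at 62% of the stretch of the path in which the bonds change, C5-C9 reaches half of its change at 38% of that stretch, and N2-Br8 reaches half of its change at 30% of that stretch.

One more look at the atoms: what do C5-N2, C5-C9 and N2-Br8 show beyond the saddle point? At 98% of the stretch of the path in which the bonds change, the electronic energy at B3LYP-D3(BJ)/ma-def2-SVP (with p functions on hydrogen) in a conductor-like polarizable continuum model of water is 30.3 kcal/mol below the minimum at the reactant end of the path, with C5-N2 at 1.54 Å (bond order 0.83), C5-C9 at 2.21 Å (0.05), N2-Br8 at 3.22 Å (0.01). The path goes on beyond the point at 98% of that stretch: the energy there is still 17.1 kcal/mol above the minimum at the product end of the path. The calculation gives the step a reaction energy of -47.4 kcal/mol in electronic energy between the minima at the two ends of the path at B3LYP-D3(BJ)/ma-def2-SVP (with p functions on hydrogen) in a conductor-like polarizable continuum model of water.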